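How high is the barrier of this step, when one saddle point can be quoted as several numbers?

Let us begin with the bonds to be made and broken in `CC[C:2]([CH+]/[CH:1]=[CH:8]/C)=[CH2:4]>>CC[C+:2]1C=[CH:1][C@H:8](C)[CH2:4]1`. C4-C8 forms, and it is the one new bond of the step. C4-C2 drops to a single bond, C1-C8 drops to a single bond, and the bond from C1 to its unlabelled carbon neighbour rises to a double bond. The positive charge is drawn on the unlabelled carbon between C1 and C2 in the reactant, and on C2 in the product. The ethyl group stays on C2 and the methyl group on C8. The product as drawn carries a five-membered carbon ring.

As drawn, from left to right, this step is a 4 pi electrocyclic ring closure of a pentadienyl cation.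

How high does the saddle point stand above the reactant? How far does that number move from one kind of energy to the next? How far does it move when the geometries stay and the level changes? And where does the step lead?

To fix the terms, what follows is electronic energy at ωB97M-V/def2-TZVP on geometries from B3LYP-D3(BJ)/def2-SVP in the gas phase wherever nothing else is named, with each barrier counted from the reactant at its lowest located minimum. The climb to the saddle point comes out as a barrier in electronic energy above the reactant at its lowest located minimum at ωB97M-V/def2-TZVP//B3LYP-D3(BJ)/def2-SVP in the gas phase that comes to 9.9 kcal/mol.

Zero-point energy comes next, with a barrier in electronic energy with zero-point energy above the reactant at its lowest located minimum at ωB97M-V/def2-TZVP//B3LYP-D3(BJ)/def2-SVP in the gas phase that comes to 9.3 kcal/mol. Seen from the level of the geometries, going from electronic energy to electronic energy with zero-point energy at B3LYP-D3(BJ)/def2-SVP in the gas phase moves the barrier, counted from the reactant at its lowest located minimum, by 0.6 kcal/mol, which counts as about the same. The enthalpy stands at a barrier in enthalpy above the reactant at its lowest located minimum at ωB97M-V/def2-TZVP//B3LYP-D3(BJ)/def2-SVP in the gas phase that comes to 8.8 kcal/mol. For the same comparison, going from electronic energy to enthalpy at B3LYP-D3(BJ)/def2-SVP in the gas phase lowers the barrier, counted from the reactant at its lowest located minimum, by 1.1 kcal/mol. Free energy then brings a barrier in free energy (harmonic, 1 atm) above the reactant at its lowest located minimum at ωB97M-V/def2-TZVP//B3LYP-D3(BJ)/def2-SVP in the gas phase that comes to 9.7 kcal/mol. The treatment of the low modes is the next choice, and it gives a barrier in free energy (low modes after Grimme, 1 atm) above the reactant at its lowest located minimum at ωB97M-V/def2-TZVP//B3LYP-D3(BJ)/def2-SVP in the gas phase that comes to 9.9 kcal/mol.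

The standard state of a free energy names the reference condition at which each species is counted: a fixed pressure for a gas, a fixed concentration for a dissolved species. Changing that reference gives a barrier in free energy (harmonic, 1 M) above the reactant at its lowest located minimum at ωB97M-V/def2-TZVP//B3LYP-D3(BJ)/def2-SVP in the gas phase that comes to 9.7 kcal/mol. With the low modes treated as before, the step shows a barrier in free energy (low modes after Grimme, 1 M) above the reactant at its lowest located minimum at ωB97M-V/def2-TZVP//B3LYP-D3(BJ)/def2-SVP in the gas phase that comes to 9.9 kcal/mol.

Now hold the structures and vary the level. Keeping the structures of the saddle point and of the minima on both sides as B3LYP-D3(BJ)/def2-SVP gave them, the barrier in electronic energy above the reactant at its lowest located minimum in the gas phase is 11.9 kcal/mol at B3LYP-D3(BJ)/def2-SVP, 11.5 kcal/mol at B3LYP-D3(BJ)/6-31G(d), 11.1 kcal/mol at M06-2X/6-311+G(d,p), 11.2 kcal/mol at ωB97X-D/def2-TZVP and 9.9 kcal/mol at ωB97M-V/def2-TZVP. Each of these can be set against the level of the geometries. Taking the first of them, in electronic energy in the gas phase, the change from B3LYP-D3(BJ)/def2-SVP to B3LYP-D3(BJ)/6-31G(d)//B3LYP-D3(BJ)/def2-SVP moves the barrier, counted from the reactant at its lowest located minimum, by 0.4 kcal/mol, which counts as about the same. Next in the row, in electronic energy in the gas phase, the change from B3LYP-D3(BJ)/def2-SVP to M06-2X/6-311+G(d,p)//B3LYP-D3(BJ)/def2-SVP moves the barrier, counted from the reactant at its lowest located minimum, by 0.8 kcal/mol, which counts as about the same. The remaining comparison is that in electronic energy in the gas phase, the change from B3LYP-D3(BJ)/def2-SVP to ωB97X-D/def2-TZVP//B3LYP-D3(BJ)/def2-SVP moves the barrier, counted from the reactant at its lowest located minimum, by 0.7 kcal/mol, which counts as about the same.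

The step ends with a reaction energy in electronic energy between the minima at the two ends of the path at ωB97M-V/def2-TZVP//B3LYP-D3(BJ)/def2-SVP in the gas phase that comes to -27.0 kcal/mol. The calculation also has a reaction energy in electronic energy between the minima at the two ends of the path at B3LYP-D3(BJ)/def2-SVP in the gas phase that comes to -22.4 kcal/mol.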